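Cyclopropyl member: `C1C[C:2]([CH3:9])=[C:7]([C:4](C2CC2)=[O:1])C1>>C1C[C:2](=[CH2:9])/[C:7](=[C:4](/C2CC2)[OH:1])C1`

3-chlorophenyl member: `Clc1cccc([C:4]([C:7]2=[C:2]([CH3:9])CCC2)=[O:1])c1>>Clc1cccc(/[C:4](=[C:7]2\CCC[C:2]2=[CH2:9])[OH:1])c1`

Each of the two reactions drawn here, read from left to right, is a [1,5] sigmatropic shift of hydrogen from a methyl group, cis to the carbonyl group, to the oxygen of an enone or enal, giving a dienol.

Same in both reactions: a five-membered carbon ring with one double bond in it, a methyl group on one alkene carbon and a carbonyl group on the other. Labels: C2-C7 is the ring double bond, C2 carries the methyl carbon C9, C7 carries the carbonyl carbon C4, and C4 is double-bonded to O1. H9 is the methyl hydrogen that shifts. Bond changes are shared by both members: H9-O1 forms and H9-C9 breaks. In the same step, C9-C2 rises to a double bond, C7-C4 rises to a double bond, C2-C7 drops to a single bond and C4-O1 drops to a single bond.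

The one change between the members is the group on C4. The cyclopropyl member has a three-membered carbon ring there, joined through one of its carbons. The 3-chlorophenyl member has a phenyl ring there, with one chlorine meta to the point of attachment. In both members this group sits directly on C4, a reacting atom, and stays bonded to it from reactant to product. None of its own atoms is labelled.

Products: each member gives a dienol. C9 is now a methylene end on C2, C7 is double-bonded to C4 outside the ring, and C4 bears the hydroxyl group O1-H9 and the changed group.

The barriers are given in electronic energy, all of them at B3LYP-D3(BJ)/def2-SVP; a barrier means, for both members, the height above the reactant at its lowest located minimum; both media use one set of geometries, optimised in the gas phase; a gap is called only where it is larger than 1.0 kcal/mol. In the gas phase one finds a barrier of 29.6 kcal/mol for the cyclopropyl member and of 28.4 kcal/mol for the 3-chlorophenyl member; the 3-chlorophenyl member's is the lower by 1.2 kcal/mol. The barriers in a conductor-like polarizable continuum model of toluene are 30.2 kcal/mol for the cyclopropyl member and 29.1 kcal/mol for the 3-chlorophenyl member; between the two lies a gap of 1.1 kcal/mol, the 3-chlorophenyl member being the lower. The barriers move by +0.6 kcal/mol for the cyclopropyl member and by +0.7 kcal/mol for the 3-chlorophenyl member between the gas phase and the conductor-like model of toluene; taken as the 3-chlorophenyl member's barrier less the cyclopropyl member's, the gap is -1.2 kcal/mol in the gas phase and -1.1 kcal/mol in the conductor-like model of toluene, a move of 0.1 kcal/mol. Taking the counted pairs of the class together, 199 pairs of 138 reactions, the median size of a barrier's move is 0.6 kcal/mol, that of a gap's move 0.1 kcal/mol; 0.3 kcal/mol or less is the move of eight gaps in ten; the order that is called in the gas phase, in 77 pairs, stands in the conductor-like model of toluene in 69, is turned round in none and is too close to call in 8; this pair is one of those counted. With a further pair of the class in view, the gap in the conductor-like model of toluene is estimated as the gap in the gas phase, plus or minus 0.3 kcal/mol in eight cases of ten; against a gap's 0.1 kcal/mol, a barrier's own median move is 0.6 kcal/mol: twice as much or more; the 0.3 kcal/mol comes from the spread of the gaps' moves and says nothing of the error of the continuum model. For this pair the gap's move is 0.1 kcal/mol: within the 0.3 kcal/mol that covers eight cases of ten; the pair's order holds: the 3-chlorophenyl member has the lower barrier in the gas phase and in the conductor-like model of toluene.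

How often such an estimate holds was counted on some computed cases of the class; for further cases it may hold less often.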